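Two small molecules stand in the drawing, acetic acid and an enamine, a propene chain with an amino group on one alkene carbon and a methyl group on the other: `C[C:4](O)=[O:5].C/[CH:8]=[CH:2]/N>>C[C:4]1(O)[O:5][CH:8](C)[CH:2]1N`. The carbonyl group of the acid adds across the alkene and closes a four-membered ring with one oxygen in it, an oxetane. C4-C2 forms and O5-C8 forms. The reactant end of the path is one complex in which the two partners lie side by side.

Atom by atom, the IAO charge, at B3LYP-D3(BJ)/def2-SVP, in e at the reactant end of the path, then at the transition state, then at the product end: C2 -0.03, -0.13, -0.04; C8 -0.21, 0.11, 0.11; O5 -0.45, -0.64, -0.45; C4 0.54, 0.50, 0.39.

O5 is the carbonyl oxygen of the acid, which ends up as the ring oxygen, and of the three places it is at the transition state that O5 is most negative: by 0.19 e against the reactant end of the path, by 0.19 e against the product end. C8 is the alkene carbon that carries the methyl group, the one that O5 bonds to; among the labelled atoms C8 has become more positive by 0.32 e on the way to the transition state, more than any other. Taken together, the labelled atoms bear more charge, whatever its sign, at the transition state than at either end of the path.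

Bond by bond, the Wiberg order (IAO basis, at B3LYP-D3(BJ)/def2-SVP) at the reactant end of the path, the transition state, the product end: C4-C2 0.00, 0.47, 0.91; O5-C8 0.00, 0.29, 0.93; C2-C8 1.81, 1.22, 0.97; C4-O5 1.79, 1.20, 0.91.

C4 is the carboxyl carbon, with its methyl and hydroxyl groups still attached in the oxetane, and C2 is the alkene carbon that carries the amino group. In the four-membered ring of reacting atoms, among the bonds that form or break the one furthest along at the transition state is C4-C2, which forms, at 51% of its change in bond order; the one least far along is O5-C8, which forms, at 31%. The Wiberg orders of an atom's own changing bonds, summed at the reactant end of the path, then at the transition state, then at the product end: O5 (O5-C8 and C4-O5): 1.79, 1.49, 1.84, with its lowest value at the transition state; C8 (O5-C8 and C2-C8): 1.81, 1.51, 1.90, with its lowest value at the transition state. Of every 100 labelled atoms, in the steps computed for this set as this one was, that have two or more changing bonds and are more negative at the transition state than at either end of the path, the sum of these bonds' orders is lowest at the transition state, by 0.10 or more against both ends, in 95, neither lowest nor highest by that much in 5, and highest in 0; O5 is one of the 95 with the lowest sum at the transition state.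

For the ring closure between the carbonyl group and the alkene, the calculation gives a 64.6 kcal/mol barrier in electronic energy above the separated molecules at ωB97M-V/def2-TZVP//B3LYP-D3(BJ)/def2-SVP in the gas phase.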